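What happens, bond by bond, when `C[C:5]1=[C:8](OC(C)(C)C)[CH2:3][S:1](=O)(=O)[CH2:2]1` gives off sulfur dioxide?

Let us begin with what the drawing tells you, before any energy comes in. The ring has five atoms: S1, C2, C5, C8 and C3. S1 carries two oxygens and sits between two methylene carbons, C2 and C3. C2 is joined to C5, which bears a methyl group. C3 is joined to C8, which bears a tert-butoxy group through its oxygen. C5 and C8 are joined by the ring's double bond. So each carbon bonded to sulfur has an alkene carbon next to it, and the two sides of the ring differ: methyl on one side, tert-butoxy on the other.

Now compare the two sides of the reaction. The products are sulfur dioxide and the open chain `[CH2:2]=[C:5](C)[C:8](=[CH2:3])OC(C)(C)C`. To get there, C3-S1 and C2-S1 break. C3-C8 rises to a double bond, C5-C2 rises to a double bond, and C8-C5 drops to a single bond. Sulfur leaves with both its oxygens, and the two methylene carbons become the terminal carbons of the new chain.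

Here is what one would expect from the structures alone. The forecaster reasoned that the leaving fragment would carry electron density away from the ring carbons. It reasoned that those carbons would become somewhat electron-poor in the transition state. The forecaster thought the oxygen of the tert-butoxy group would ease that deficiency at C8 and at C3. The methyl group on C5 was thought to be a weaker donor. One would therefore expect C3-S1 to loosen ahead of C2-S1. The forecaster pictured one concerted event with a single transition state and no intermediate. It expected that transition state to sit near the middle of the path. The forecaster judged that the two donor groups would bring the barrier somewhat below that of the unsubstituted ring.

Now to the calculation. For the energies, barriers are counted from the minimum at the reactant end of the path; unless something else is named they are given in electronic energy, in the gas phase, at B3LYP-D3(BJ)/def2-SVP. For the bonds, by bond order is meant the Wiberg bond order in the IAO basis.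

Walk from the ring toward the products and stop where the energy peaks. Where is that point? The transition state lies at 47% of the stretch of the path in which the bonds change. The blind forecast that the transition state would be central holds: judged by how far the bond changes have come, the transition state is central. Look there at the two bonds to sulfur. At 47% of the stretch of the path in which the bonds change the electronic energy at B3LYP-D3(BJ)/def2-SVP in the gas phase is 20.2 kcal/mol above the minimum at the reactant end of the path, with C3-S1 at 2.04 Å (bond order 0.54), C2-S1 at 2.37 Å (0.33).

How high is that point? The climb comes out as a barrier in electronic energy above the minimum at the reactant end of the path at B3LYP-D3(BJ)/def2-SVP in the gas phase that comes to 20.2 kcal/mol. A second method assigns the same climb a barrier in electronic energy above the minimum at the reactant end of the path at ωB97M-V/def2-TZVP//B3LYP-D3(BJ)/def2-SVP in the gas phase that comes to 33.5 kcal/mol. On the height, the blind forecast of 34.0 kcal/mol for the barrier in electronic energy above the minimum at the reactant end of the path at B3LYP-D3(BJ)/def2-SVP in the gas phase came out 13.8 kcal/mol too high.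

Do the two carbon-sulfur bonds break at one moment, or one after the other? Follow each to the middle of its change. C2-S1 reaches half of its change at 42% of the stretch of the path in which the bonds change, and C3-S1 reaches half of its change at 59% of that stretch. The blind forecast that C3-S1 would change before C2-S1 along the path has the numbers leaning against it: they put C2-S1 ahead, though not by enough on every measure for a firm call.

Now go on toward the product end and look once more at the same two bonds. At 97% of the stretch of the path in which the bonds change the electronic energy at B3LYP-D3(BJ)/def2-SVP in the gas phase is 7.4 kcal/mol above the minimum at the reactant end of the path, with C3-S1 at 2.56 Å (bond order 0.15), C2-S1 at 2.95 Å (0.03).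

There remains the overall shape of the path. The blind forecast that the path would run in one stage holds: along the path the bonds change in one stage.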